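The question is how high the barrier of the step below is, and how its number moves with the level of theory.

The diene `CO[C:4](=[CH2:7])/[CH:2]=[CH:9]/OC` carries a methoxy group on C4 and another on C9, while C7 is a bare methylene end and C2 bears a hydrogen. The alkyne `CC(=O)[C:1]#[CH:5]` carries an acetyl group on C1, and C5 bears a hydrogen. The product as drawn is `CO[C:4]1=[CH:2][C@@H:9](OC)[CH:5]=[C:1](C(C)=O)[CH2:7]1`, with a ring of six carbon atoms. Joining the two molecules takes two new bonds: C7-C1 forms and C9-C5 forms. In the same step C4-C2 rises to a double bond, C7-C4 drops to a single bond, C2-C9 drops to a single bond and C1-C5 drops from a triple to a double bond.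

As drawn, from left to right, this step is a Diels-Alder reaction with an alkyne as the dienophile.

Turning an acyl group about its bond to the alkyne carbon can give more than one saddle point, and only one of them is given here, so its barrier is not shown to be the lowest; in a check of twelve reactions of ester and ketone alkynes (b3lyp-d3bj with def2-svp, three starts each, one group turned) two or three were found, the next about as high as the lowest on ten.

From these structures the forecaster reasoned that both methoxy groups enrich C7 in electron density. The forecaster thought the terminal alkyne carbon C5 the most electrophilic one. The forecaster concluded that C7 would pair best with C5. The forecaster judged the pairing of C7 with C1 to be mismatched, so it expected a barrier noticeably above that of the other orientation. It expected the electron-rich diene and the activated alkyne to hold the barrier in check. For the overall energy, the forecaster reasoned that trading pi bonds for new sigma bonds should release much energy. It expected lost conjugation in the diene to offset this slightly.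

The question now needs an energy. Here the level is ωB97M-V/def2-TZVP//B3LYP-D3(BJ)/def2-SVP in the gas phase, the energies are given in electronic energy and a barrier is counted from the separated molecules, unless something else is named. The calculation gives a 21.0 kcal/mol barrier at ωB97M-V/def2-TZVP//B3LYP-D3(BJ)/def2-SVP in the gas phase, in electronic energy, above the separated molecules. The blind forecast of 21.0 kcal/mol for the barrier in electronic energy above the separated molecules at ωB97M-V/def2-TZVP//B3LYP-D3(BJ)/def2-SVP in the gas phase was exactly right, which counts as a hit.

The same structures can be taken to other levels. Side by side, one set of structures, the saddle point and the minima on both sides as optimised at B3LYP-D3(BJ)/def2-SVP, gives a barrier in electronic energy above the separated molecules in the gas phase of 13.6 kcal/mol at B3LYP-D3(BJ)/def2-SVP, 13.0 kcal/mol at B3LYP-D3(BJ)/6-31G(d), 15.4 kcal/mol at PBE0-D3(BJ)/def2-TZVP, 20.8 kcal/mol at ωB97X-D/6-311+G(d,p) and 21.0 kcal/mol at ωB97M-V/def2-TZVP. Each shift below is measured against the level of the geometries. From B3LYP-D3(BJ)/def2-SVP to B3LYP-D3(BJ)/6-31G(d)//B3LYP-D3(BJ)/def2-SVP the barrier, counted from the separated molecules, moves by 0.6 kcal/mol: the two values count as about the same; both barriers are in electronic energy in the gas phase. Next, from B3LYP-D3(BJ)/def2-SVP to PBE0-D3(BJ)/def2-TZVP//B3LYP-D3(BJ)/def2-SVP the barrier, counted from the separated molecules, rises by 1.8 kcal/mol; both barriers are in electronic energy in the gas phase. Last, from B3LYP-D3(BJ)/def2-SVP to ωB97X-D/6-311+G(d,p)//B3LYP-D3(BJ)/def2-SVP the barrier, counted from the separated molecules, rises by 7.2 kcal/mol; both barriers are in electronic energy in the gas phase.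

What remains is where the step leads. The path has a -57.0 kcal/mol reaction energy at ωB97M-V/def2-TZVP//B3LYP-D3(BJ)/def2-SVP in the gas phase, in electronic energy, between the minima at the two ends of the path. It also has a -57.2 kcal/mol reaction energy at B3LYP-D3(BJ)/def2-SVP in the gas phase, in electronic energy, between the minima at the two ends of the path. The step has a -63.4 kcal/mol reaction energy at ωB97M-V/def2-TZVP//B3LYP-D3(BJ)/def2-SVP in the gas phase, in electronic energy, between the separate, relaxed molecules of the two sides. The blind forecast of -48.0 kcal/mol for the reaction energy in electronic energy between the separate, relaxed molecules of the two sides at ωB97M-V/def2-TZVP//B3LYP-D3(BJ)/def2-SVP in the gas phase was 15.4 kcal/mol too high.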